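What does it take to run `C=[C:7]1C[CH:1]1[CH:5]=[CH2:3].[H][H]>>C=[CH:7]C/[CH:1]=[CH:5]\[CH3:3]`, and what does the top of the climb look like?

The forecaster pictured a hydrogen molecule adding across a four-atom framework, the way it would add to the two ends of a diene. It reasoned that the ring bond would stand in for one of the double bonds.

Let us put names to the pieces before we go on. Partner A is `[H][H]`, which bears Ha and Hb, and partner B is `[CH2:3]=[CH:5][CH:1]1C[C:7]1=C`, which bears C1, C3, C5 and C7. Read partner B slowly: a three-membered ring holds C1 and C7 beside a methylene carbon, C7 carries an exocyclic double bond, and C1 carries a vinyl group made of C5 and C3. Comparing the two sides of the arrow, C7-Ha and C3-Hb form, while Ha-Hb and C1-C7 break. C3-C5 drops to a single bond and C1-C5 rises to a double bond. So two bonds form and two break, and the three-membered ring opens into a chain.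

Now follow the forecaster's estimate of the cost. The forecaster reasoned that such an addition would be costly because the bond between the two hydrogens was strong and hard to polarise. It expected the opening of the three-membered ring to repay part of that cost. It also judged that the exocyclic double bond would activate the ring. The barrier should therefore sit clearly beneath that of a plain diene. The forecaster reasoned that a strongly downhill step would reach its transition state early. The two new carbon-hydrogen bonds were expected to differ. The forecaster reasoned that the terminal carbon C3 would engage its pi electrons easily and that C3-Hb would be the shorter one. It expected C7 to receive its hydrogen only as the ring gave way, and it expected C7-Ha to be the longer one.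

Now we can turn to the calculation. One convention comes before any energy: barriers are counted from the separated molecules; unless something else is named they are given in electronic energy, in the gas phase, at B3LYP-D3(BJ)/def2-SVP. The path has a single stage, and its saddle point carries a single imaginary frequency of 1142i cm-1.

How high is the climb? The calculation puts it at a barrier of 40.0 kcal/mol in electronic energy above the separated molecules at B3LYP-D3(BJ)/def2-SVP in the gas phase. The blind forecast of 34.0 kcal/mol for the barrier in electronic energy above the separated molecules at B3LYP-D3(BJ)/def2-SVP in the gas phase was 6.0 kcal/mol too low.

Where does that cost sit? The electronic distortion energy of partner B at B3LYP-D3(BJ)/def2-SVP in the gas phase, 35.6 kcal/mol, is larger than that of partner A, 8.8 kcal/mol. Against that stands an electronic interaction energy of -4.5 kcal/mol between the two distorted partners at the transition state at B3LYP-D3(BJ)/def2-SVP in the gas phase.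

And how do the frontier orbitals of the partners face each other? The gap from the HOMO of partner A to the LUMO of partner B, 11.5 eV, is larger than the gap from the HOMO of partner B to the LUMO of partner A, 8.8 eV.

Next come the two new bonds. The optimised structure has a C7-Ha distance of 1.48 Å at the transition state. The forecast of 1.60 Å for C7-Ha was 0.12 Å too long. For the other new bond it has a C3-Hb distance of 1.66 Å. The forecast of 1.45 Å for C3-Hb was 0.21 Å too short.

What of the two bonds being given up? The pair of hydrogens starts from an Ha-Hb distance of 0.76 Å at the reactant end of the path and reaches an Ha-Hb distance of 0.94 Å at the transition state. The ring bond starts from a C1-C7 distance of 1.48 Å at the reactant end of the path and reaches a C1-C7 distance of 1.70 Å at the transition state.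

How far has each bond come by the top? For this question, the bond orders are of Wiberg's kind, in the IAO basis and the charges are IAO charges. C7-Ha has made 41% of its change in bond order at the transition state, and C3-Hb has made 31% of its change in bond order. Ha-Hb has made 47% of its change in bond order, and C1-C7 has made 31% of its change in bond order. Along the carbon chain the structure shows a bond order of 1.57 for C3-C5 and a bond order of 1.27 for C1-C5. The four forming and breaking bonds have made 38% of their change in bond order on average, with a synchronicity of 0.89 at the transition state. The blind forecast that the transition state would be early holds: this is an early transition state. On the same geometries the more reliable ωB97M-V/def2-TZVP gives this step a barrier of 48.4 kcal/mol.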